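`CC[B:4](CC)[CH2:6]/[CH:1]=[CH:5]/OC(F)(F)F>>CC[B:4](CC)[C@@H:5](OC(F)(F)F)[CH:1]=[CH2:6]`

`CC[B:4](CC)[CH2:6]/[CH:1]=[CH:5]/Cl>>CC[B:4](CC)[C@H:5](Cl)[CH:1]=[CH2:6]`

The pair shown is made of two reactions of a single class: from left to right as drawn, a 1,3-borotropic shift of an allylboron compound each time.

One group is changed between the two reactions: the trifluoromethoxy member has a trifluoromethoxy group on C5 where the chloro member has a chlorine atom. On the left-hand side of each reaction stands an allylboron compound. Its boron atom, B4, is bonded to the methylene carbon C6, and C6 is bonded to C1, which is double-bonded to C5. The double bond is drawn trans. On the right-hand side stands an isomer of that compound, with a terminal methylene carbon, C6, double-bonded to C1. C5 is a stereocentre there, bonded to boron, C1, the changed group and one hydrogen. The bond changes are the same in both members. The bond B4-C5 forms and is new on the right-hand side. The bond B4-C6 breaks and is gone from that side. C6-C1 rises to a double bond, and C1-C5 drops to a single bond. The changed group sits directly on C5 on both sides, an atom whose bonds change, and C5 is the carbon that takes up boron.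

Structures are not part of the comparison: reactants and products are those optimised at B3LYP-D3(BJ)/def2-SVP for both levels; what is compared throughout is the electronic reaction energy in the gas phase; for both members the reaction energy is taken between the reactant and the product, each at its lowest located minimum, right-hand side less left-hand side; lower means more negative or less positive, and a lower member is named only where the two differ by more than 1.0 kcal/mol.

The trifluoromethoxy member's reaction energy at B3LYP/def2-SVP amounts to 1.0 kcal/mol, the chloro member's to 0.1 kcal/mol: too close to call, the difference being 0.9 kcal/mol.

The reaction energies at B3LYP-D3(BJ)/def2-SVP are 0.5 kcal/mol (the trifluoromethoxy member) and -1.8 kcal/mol (the chloro member): a difference of 2.3 kcal/mol, and the chloro member lies lower.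

The difference, the chloro member's reaction energy less the trifluoromethoxy member's, is itself a reaction energy: that of a formal exchange, the chloro member's reaction run forwards and the trifluoromethoxy member's run backwards.

The shifts from B3LYP/def2-SVP to B3LYP-D3(BJ)/def2-SVP are -0.5 kcal/mol (the trifluoromethoxy member) and -1.9 kcal/mol (the chloro member); with its sign, the difference is -0.9 kcal/mol before and -2.3 kcal/mol after the change, 1.4 kcal/mol apart.

The count for this class covers 89 pairs built from 90 reactions: signs aside, the median is 2.2 kcal/mol for a reaction energy's shift and 1.5 kcal/mol for a difference's change, and 2.3 kcal/mol bounds the change in eight pairs out of ten; a lower member is named at B3LYP/def2-SVP in 69 pairs; at B3LYP-D3(BJ)/def2-SVP that member stays lower in 67, gives way in none, and the call is too close in 2; this pair was itself counted.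

In the case of one more pair from this class, the difference at B3LYP-D3(BJ)/def2-SVP can be put equal to the one at B3LYP/def2-SVP, a rule that is off by 2.3 kcal/mol or less eight times out of ten; of the 69 ranked pairs the ranking survives in 67; for a single reaction energy the median shift is 2.2 kcal/mol, above the difference's 1.5 kcal/mol yet under two times that; the 2.3 kcal/mol reflects how the differences scatter, not how accurate either level is.

This pair: a change of 1.4 kcal/mol in the difference, within the 2.3 kcal/mol that covers eight pairs in ten; at B3LYP/def2-SVP no lower member can be named, while at B3LYP-D3(BJ)/def2-SVP the chloro member lies lower.

How often such an estimate holds was counted on some computed cases of the class; for further cases it may hold less often.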